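Student: How high is the barrier when methanol adds to this imine while the acetyl group shifts, and how does the saddle point look?

Begin with what the forecaster could see, and what not. It had the two reactants, `[H]/[N:8]=[CH:7]/[C:1](C)(C)[C:9](C)=O` and `C[OH:4]`, the product `C[O:4][C:1](C)(C)[CH:7]([NH2:8])[C:9](C)=O`, and the list of bonds that change. It saw no number of any calculation. Reading the drawn structures gives this much. C7-C9 forms and C1-C9 breaks, so the acetyl carbon C9 sits on C1 in the reactant and on C7 in the product. C1-O4 forms, N8-H4 forms and O4-H4 breaks, so methanol gives its oxygen to C1 and its hydrogen to N8. The reacting atoms C1, C7, N8, H4, O4 and C9 make up a ring of six atoms at the saddle point.

The forecaster reasoned that a single step remaking so many bonds should demand much reorganisation. It reasoned that a neutral alcohol and a neutral imine would give little help, and it expected the barrier to reflect that. The forecaster pictured the acetyl group bridging C1 and C7, and it expected the new bond from C7 to C9 to be long there. The forecaster thought that the hydrogen would be partly handed from O4 to N8, with the O4-H4 bond stretched. The forecaster judged bond making and bond breaking to be about equally developed, and it expected a position between the two sides.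

Now the calculation. For the geometry of the saddle point the calculation gives 1.66 Å for C7-C9 and 2.29 Å for C1-O4 and 1.54 Å for N8-H4 and 2.34 Å for C1-C9 and 1.06 Å for O4-H4 at the transition state. To say how much of each bond is there, a convention is needed: bond orders are Wiberg bond orders in the IAO basis and charges are IAO charges, at B3LYP-D3(BJ)/def2-SVP on the data set's geometries. On the acetyl shift: C1-C9 has made 88% of its change in bond order at the transition state, and C7-C9 has made 76% of its change in bond order. On the methanol part: C1-O4 has made 23% of its change in bond order, N8-H4 has made 31% of its change in bond order, and O4-H4 has made 32% of its change in bond order. Setting the two parts side by side: at the transition state, O4-H4 is less advanced than C7-C9, and at the transition state, C1-C9 is further along than C1-O4. The calculation also gives a synchronicity of 0.68 at the transition state, and on average the several forming and breaking bonds stand at 50% of their change in bond order at the transition state. The charges there include a charge of 0.24 e on C1 and a charge of -0.69 e on N8.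

For the energies a convention comes in as well: the level is B3LYP-D3/TZVP in the gas phase and the energies are given in electronic energy, unless something else is named; a barrier is counted from the separate reactants, each as the data set optimised it on its own. The RGD1 data set reports no path followed from this saddle point at a DFT level; it assigned the saddle point to this reaction with a trained classifier; the energies, at B3LYP-D3/TZVP, are the set's own, and the bond orders and charges are ours, at B3LYP-D3(BJ)/def2-SVP on the set's geometries. The calculation gives a 53.1 kcal/mol barrier in electronic energy at B3LYP-D3/TZVP in the gas phase (above the separate reactants, each as the data set optimised it on its own). Between the two sides it gives a -15.6 kcal/mol reaction energy in electronic energy at B3LYP-D3/TZVP in the gas phase (between the molecules of the two sides, each as the data set optimised it on its own). For the way back it gives a reverse barrier in electronic energy at B3LYP-D3/TZVP in the gas phase (above the product as the data set optimised it on its own) that comes to 68.7 kcal/mol.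

That leaves the verdicts, item by item. On the barrier: the blind forecast of 45.0 kcal/mol for the barrier in electronic energy at B3LYP-D3/TZVP in the gas phase (above the separate reactants, each as the data set optimised it on its own) lies 8.1 kcal/mol under the calculated value. On the new carbon-carbon bond: the blind forecast of 2.05 Å for C7-C9 at the transition state is 0.39 Å longer than the calculated value. On the bond of methanol to its hydrogen: the forecast of 1.25 Å for O4-H4 is 0.19 Å longer than the calculated value. On the position of the saddle point: the blind forecast that the transition state would be central holds: this is a central transition state.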